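Start with the drawing alone, before any energy: `C[C:7](=O)[O:2]/[CH:1]=[N:5]/C1OCCO1>>C[C:7](=O)[N:5](C1OCCO1)[CH:1]=[O:2]`. An acetyl group sits on O2, C1 carries one hydrogen, and N5 carries the 1,3-dioxolan-2-yl group. That group is a ring of five atoms, joined through the carbon that stands between its two oxygens. The other member, `C[C:7](=O)[O:2]/[CH:1]=[N:5]/C(C)C`, differs in one place: an isopropyl group stands on N5 in place of the ring.

What has to be known first is where that change stands relative to the bonds that move. N5-C7 forms and O2-C7 breaks, so the acetyl carbon C7 passes from oxygen to nitrogen. The varied group therefore sits directly on N5, an atom that takes on a new bond.

What should such a group do to the attack of N5 on C7? The forecaster reasoned that the isopropyl group would push electron density onto N5 and make it the better nucleophile. It expected the two ring oxygens to pull electron density through the carbon bonded to N5 and to leave a poorer nucleophile. The forecaster concluded that the isopropyl member would have the lower barrier and that the other member would lie above it through this inductive effect.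

Unless something else is named, an energy here is an electronic energy at ωB97M-V/def2-TZVP on geometries from B3LYP-D3(BJ)/def2-SVP in the gas phase, and a barrier is counted from the reactant at its lowest located minimum. The blind forecast that the isopropyl member would have the lower barrier does not hold: the barrier in electronic energy above the reactant at its lowest located minimum at ωB97M-V/def2-TZVP//B3LYP-D3(BJ)/def2-SVP in the gas phase for the 1,3-dioxolan-2-yl member, 24.4 kcal/mol, is lower than that for the isopropyl member, 25.5 kcal/mol. On the size of the gap, the blind forecast of 2.0 kcal/mol for the gap by which the isopropyl member would lie below the other, both barriers taken in electronic energy above the reactant at its lowest located minimum at ωB97M-V/def2-TZVP//B3LYP-D3(BJ)/def2-SVP in the gas phase, came out 3.1 kcal/mol too large. Stated from one member to the other, the barrier in electronic energy above the reactant at its lowest located minimum at ωB97M-V/def2-TZVP//B3LYP-D3(BJ)/def2-SVP in the gas phase of the 1,3-dioxolan-2-yl member lies 1.1 kcal/mol below that of the isopropyl member.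

What must be known next is what each transition state looks like. The group stands on N5, and the bond to ask about is N5-C7, then O2-C7. Bond orders are Wiberg bond orders in the IAO basis, at B3LYP-D3(BJ)/def2-SVP. For these two bonds, the two members are about the same in the N5-C7 distance, the O2-C7 distance, the share of its change in bond order that N5-C7 has made and the share of its change in bond order that O2-C7 has made, all at the transition state. Where on the path does each saddle point stand? The transition state is central in both members. And where does the step end? The reaction energy in electronic energy between the separate, relaxed molecules of the two sides at ωB97M-V/def2-TZVP//B3LYP-D3(BJ)/def2-SVP in the gas phase for the 1,3-dioxolan-2-yl member, -11.9 kcal/mol, is higher than that for the isopropyl member, -13.5 kcal/mol. One question remains: how far does the comparison of the barriers hang on the method? The barrier in electronic energy above the reactant at its lowest located minimum at B3LYP-D3(BJ)/def2-SVP in the gas phase for the isopropyl member, 23.5 kcal/mol, and that for the 1,3-dioxolan-2-yl member, 22.6 kcal/mol, are about the same.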